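What barrier and reaction energy does each level of theory give for the step below, and how far does each barrier lie from that of the level used for the optimisation?

In `C[C:5]1=[CH:1][CH:4]=[CH:9]CC1`, C5 carries a methyl group, while C1, C4 and C9 each carry one hydrogen; C5 and C9 are the ends of the diene, and each is bonded to a ring methylene group. In `CC(=O)[C:3]#[C:8]C(F)(F)F`, C3 bears an acetyl group and C8 bears a trifluoromethyl group. The step as drawn is `C[C:5]1=[CH:1][CH:4]=[CH:9]CC1.CC(=O)[C:3]#[C:8]C(F)(F)F>>CC(=O)[C:3]1=[C:8](C(F)(F)F)[C@@:5]2(C)CC[C@@H:9]1[CH:4]=[CH:1]2`. Two bonds form, C5-C8 and C9-C3. C1-C4 rises to a double bond, while C5-C1 and C4-C9 drop to single bonds. C8-C3, drawn triple in the alkyne, is drawn double in the product.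

The step drawn here, read from left to right, is a Diels-Alder reaction with an alkyne as the dienophile. Turning an acyl group about its bond to the alkyne carbon can give more than one saddle point, and this record holds one, so its barrier is not shown to be the lowest; in a check of twelve reactions of ester and ketone alkynes (b3lyp-d3bj with def2-svp, three starts each, one group turned) two or three were found, the next about as high as the lowest on ten.

At the saddle point the reacting atoms form a ring of six atoms. This saddle point and the minima on both sides were optimised at B3LYP-D3(BJ)/def2-SVP, and every other level is a single point on those structures. How high is the barrier at the level of the optimisation, and how far from it does each other level lie?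

Unless something else is named, an energy here is an electronic energy at B3LYP-D3(BJ)/def2-SVP in the gas phase and a barrier is counted from the separated molecules. The calculation gives a barrier that comes to 5.0 kcal/mol above the separated molecules, in electronic energy at B3LYP-D3(BJ)/def2-SVP in the gas phase. For the whole step it finds a -57.9 kcal/mol reaction energy between the separate, relaxed molecules of the two sides, in electronic energy at B3LYP-D3(BJ)/def2-SVP in the gas phase.

The remaining levels can be taken one functional after another. The first of them yields a barrier that comes to 17.7 kcal/mol above the separated molecules, in electronic energy at B3LYP/def2-SVP//B3LYP-D3(BJ)/def2-SVP in the gas phase. The whole step then has a -45.2 kcal/mol reaction energy between the separate, relaxed molecules of the two sides, in electronic energy at B3LYP/def2-SVP//B3LYP-D3(BJ)/def2-SVP in the gas phase. Set against B3LYP-D3(BJ)/def2-SVP, B3LYP/def2-SVP//B3LYP-D3(BJ)/def2-SVP raises the barrier, counted from the separated molecules, by 12.7 kcal/mol; both barriers are in electronic energy in the gas phase.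

Next, the saddle point has a barrier that comes to 8.1 kcal/mol above the separated molecules, in electronic energy at PBE0-D3(BJ)/def2-TZVP//B3LYP-D3(BJ)/def2-SVP in the gas phase. Its partner figure for the whole step is a -59.5 kcal/mol reaction energy between the separate, relaxed molecules of the two sides, in electronic energy at PBE0-D3(BJ)/def2-TZVP//B3LYP-D3(BJ)/def2-SVP in the gas phase. Set against B3LYP-D3(BJ)/def2-SVP, PBE0-D3(BJ)/def2-TZVP//B3LYP-D3(BJ)/def2-SVP raises the barrier, counted from the separated molecules, by 3.1 kcal/mol; both barriers are in electronic energy in the gas phase.

Two levels then share one functional and differ in basis set. The first, ωB97X-D/6-311+G(d,p), yields a barrier that comes to 12.3 kcal/mol above the separated molecules, in electronic energy at ωB97X-D/6-311+G(d,p)//B3LYP-D3(BJ)/def2-SVP in the gas phase. For the whole step it has a -58.2 kcal/mol reaction energy between the separate, relaxed molecules of the two sides, in electronic energy at ωB97X-D/6-311+G(d,p)//B3LYP-D3(BJ)/def2-SVP in the gas phase. Set against B3LYP-D3(BJ)/def2-SVP, ωB97X-D/6-311+G(d,p)//B3LYP-D3(BJ)/def2-SVP raises the barrier, counted from the separated molecules, by 7.3 kcal/mol; both barriers are in electronic energy in the gas phase.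

The second, ωB97X-D/def2-TZVP, yields a barrier that comes to 15.1 kcal/mol above the separated molecules, in electronic energy at ωB97X-D/def2-TZVP//B3LYP-D3(BJ)/def2-SVP in the gas phase. For the whole step it has a -54.7 kcal/mol reaction energy between the separate, relaxed molecules of the two sides, in electronic energy at ωB97X-D/def2-TZVP//B3LYP-D3(BJ)/def2-SVP in the gas phase. Set against B3LYP-D3(BJ)/def2-SVP, ωB97X-D/def2-TZVP//B3LYP-D3(BJ)/def2-SVP raises the barrier, counted from the separated molecules, by 10.1 kcal/mol; both barriers are in electronic energy in the gas phase.

The last level gives a barrier that comes to 12.7 kcal/mol above the separated molecules, in electronic energy at ωB97M-V/def2-TZVP//B3LYP-D3(BJ)/def2-SVP in the gas phase. The whole step comes with a -58.2 kcal/mol reaction energy between the separate, relaxed molecules of the two sides, in electronic energy at ωB97M-V/def2-TZVP//B3LYP-D3(BJ)/def2-SVP in the gas phase. Set against B3LYP-D3(BJ)/def2-SVP, ωB97M-V/def2-TZVP//B3LYP-D3(BJ)/def2-SVP raises the barrier, counted from the separated molecules, by 7.7 kcal/mol; both barriers are in electronic energy in the gas phase.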